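What sits at the reacting atoms? The reaction as drawn is `c1c(cc(NC(=O)Nc2[c:5](cc(cc2)[N+](=O)[O-])[O-:9])c(C)c1)C.[Br:3][CH2:8]C=C>>[N+](=O)([O-])c1c[c:5]([O:9][CH2:8]C=C)c(cc1)NC(=O)Nc1cc(C)ccc1C.[Br-:3]`. In the substrate, O9 carries the formal negative charge and is bonded to the ring atom C5. The ring atom next to C5 bears a nitrogen of the urea group, and a nitro group stands two ring bonds from C5 on the other side. In the allyl bromide, C8 is a methylene carbon that bears Br3 and a vinyl group. Between the two sides, O9-C8 forms and C8-Br3 breaks. The change drawn is an SN2 attack on an alkyl halide by an aryloxide.

A sceptic asks what "the barrier" of this step refers to. Which kind of energy is meant? From which zero is it counted? How much does the answer depend on those choices? Any figure needs its convention: numbers mean gas-phase electronic energy, counted from the separated molecules, except where stated. Both energies and geometries were produced by OrbMol v2, a neural network potential.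

How high, then, is the saddle point under that convention? The calculation gives the step a barrier that comes to 2.7 kcal/mol above the separate molecules, in electronic energy. The path started from a single initial conformer.

Is bare electronic energy the only kind worth asking about? In the treatment after Grimme, each vibration's entropy lies between that of a harmonic oscillator and that of a free rotor, closer to the rotor the softer the vibration, while zero-point energy and enthalpy stay harmonic. With this treatment the same saddle point carries a barrier that comes to 17.2 kcal/mol above the separated molecules, in free energy (low modes treated after Grimme, 298 K, 1 atm). Free energy instead of electronic energy lifts the barrier counted from the separate molecules by 14.5 kcal/mol.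

One question remains: where does the count begin? The two partners can stand apart, or they can lie in contact as a minimum of their own, and each picture offers a zero. That second choice yields a barrier that comes to 13.8 kcal/mol above the complex of the two partners, in electronic energy. How far apart do the two zeros lie? From the complex of both partners the electronic barrier is 11.1 kcal/mol higher than from the separated molecules. For the kind of energy with the low modes treated, the second choice yields a barrier that comes to 14.7 kcal/mol above the two partners' complex, in free energy. The potential imitates ωB97M-V in def2-TZVPD.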